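The bonds to make and break are named by the labels in `C[C:6](C)([CH2:5]C1OCCO1)[N+:7](=[O:3])[O-:9]>>C[C:6](C)=[CH:5]C1OCCO1.[N:7](=[O:3])[OH:9]`: H5-O9 forms, while H5-C5 and C6-N7 break. The step drawn here, read from left to right, is a five-centre loss of nitrous acid from a nitroalkane. The reactant `C[C:6](C)([CH2:5]C1OCCO1)[N+:7](=[O:3])[O-:9]` is a tertiary nitroalkane. C6 carries two methyl groups, the nitro nitrogen N7 and the methylene carbon C5. N7 is drawn with a positive charge, a double bond to O3 and a single bond to O9, which bears the negative charge. C5 carries H5, a second hydrogen and an acetal carbon. That acetal carbon stands in a five-membered ring with two oxygens and two methylene carbons. The hydrogen that moves starts on C5, and the oxygen that takes it belongs to the nitro group on C6. Two products come out of the step. One is the alkene `C[C:6](C)=[CH:5]C1OCCO1`. In it, C5-C6 rises to a double bond, with C5 bearing one hydrogen and the acetal carbon. The other is nitrous acid, `[O:3]=[N:7][OH:9]`, in which O9 bears the former H5 and N7 carries no formal charge. Geometries from B3LYP-D3(BJ)/def2-SVP; on them electronic energies in the gas phase, barriers from the reactant at its lowest located minimum. This step's barrier is 43.0 kcal/mol at B3LYP-D3(BJ)/def2-SVP and 46.3 kcal/mol at ωB97M-V/def2-TZVP: it moves by +3.3 kcal/mol. In its class the 94 steps computed alike have a median move of +3.1 kcal/mol; eight of ten moves range from +2.5 kcal/mol to +4.5 kcal/mol: this step lies inside that span. For a next step of this class computed alike, add the class's median to its barrier at B3LYP-D3(BJ)/def2-SVP and allow 1.4 kcal/mol either way for the barrier at ωB97M-V/def2-TZVP: of the steps counted, eight of ten or more bear that out. By themselves this step's two barriers differ by 3.3 kcal/mol; adding the median gives 46.1 kcal/mol and leaves 0.2 kcal/mol: within the allowance. The 94 steps counted include this step.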